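Look at the board: `O=C(N(C)Cc1ccccc1)/[CH:7]=[CH:1]\c1ccccc1OC(=O)C.[CH:6]1C[CH:9]=[CH:2][CH:8]=1>>c1c([C@H:1]2[C@H:6]3C[C@@H:9]([C@H:7]2C(=O)N(Cc2ccccc2)C)[CH:2]=[CH:8]3)c(OC(=O)C)ccc1`. On the left you have two molecules, the substrate and the cyclopentadiene. In the substrate, C1 and C7 are the two carbons of the alkene. C1 carries the benzene ring with its acetoxy group in the ortho position, and C7 carries the carbonyl of the tertiary amide. In the five-membered ring of the cyclopentadiene, C6-C8 and C2-C9 are the double bonds, and a methylene group links C6 to C9. What changes on the right? C1-C6 and C7-C9 are new bonds. C1-C7 falls to a single bond, C6-C8 and C2-C9 drop to single bonds, and C8-C2 turns into a double bond. Read left to right, the step is a Diels-Alder reaction.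

Now put yourself in the place of somebody with no numbers. The forecaster was given the structures, the changing bonds, the method and what was asked, but no number. How high should this barrier be? The forecaster reasoned that the amide carbonyl would be a weaker acceptor than an ester or a ketone because nitrogen would donate into it. It thought that the cis arrangement would keep the amide and the aryl ring from lying coplanar with the alkene. That should reduce conjugation and make the alkene less electrophilic. The forecaster also argued that a substituent on each alkene carbon would add cost compared with a simple acrylic dienophile. The forecaster judged that the alkene would be only moderately activated, and it guessed a figure for the barrier.

And how long should the two new bonds be at the saddle point? The forecaster reasoned that the carbonyl group would polarise the alkene and make C1 the electrophilic end. That should favour earlier bond formation at C1-C6. The forecaster thought that the aryl ring on C1 would stabilise developing character at that benzylic position, and it reasoned that this would push the other way. It concluded that the transition state should be only mildly asynchronous, with both new bonds close in length and C1-C6 the shorter of the two.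

Now to the calculation. OrbMol v2 (a neural network potential) yielded both energies and geometries. The potential approximates ωB97M-V/def2-TZVPD. Energies and geometries both carry a correction from a small network taught on like steps at the potential's target DFT level. Gas-phase electronic energy is meant, counted from the complex of the two partners.

What is the barrier, then? The step has a 24.8 kcal/mol barrier. The blind guess of 25.0 kcal/mol for the barrier turned out 0.2 kcal/mol too high. What about the whole step? The calculation reports a reaction energy that comes to -21.6 kcal/mol from the first minimum to the last. The barrier is counted from a single conformer and arrangement of the partners, and a lower one is not ruled out.

What does the transition state look like? Bond orders (Wiberg) and charges are those of GFN2-xTB. The two new bonds show a C1-C6 bond order of 0.26 at the saddle point and a C7-C9 bond order of 0.37. The alkene bond has a C1-C7 bond order of 1.46. Around the diene ring you find a C6-C8 bond order of 1.50, a C8-C2 bond order of 1.39 and a C2-C9 bond order of 1.44.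

For the scale of the lengths, look at the product, which has C1-C6 measuring 1.57 Å at the path's end and C7-C9 at 1.56 Å at the product end. Now the transition state itself. The computed structure shows C1-C6 measuring 2.32 Å at the transition state. The forecast of 2.20 Å for C1-C6 ended up 0.12 Å too short. For the other new bond, the saddle point shows C7-C9 measuring 2.13 Å at the transition state. The forecast of 2.28 Å for C7-C9 was 0.15 Å too long. The guess that C1-C6 would be the shorter of the two new bonds did not hold. The carbonyl group on the alkene lies away from the diene (exo), and the other approach is not told here.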